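`c1ccc(F)c([C@H]2CN(C(c3[c:4](n4c(c(cc(-c5cocc5)c4)C(F)(F)F)n3)[Cl:9])=O)CC2)c1.C[S-:6]`

The forecaster thought of the chlorine-bearing carbon C4 at once on seeing `c1ccc(F)c([C@H]2CN(C(c3[c:4](n4c(c(cc(-c5cocc5)c4)C(F)(F)F)n3)[Cl:9])=O)CC2)c1.C[S-:6]>>c1(c(cccc1)F)[C@H]1CN(C(=O)c2nc3n(cc(-c4ccoc4)cc3C(F)(F)F)[c:4]2[S:6]C)CC1.[Cl-:9]`. The step is an attack of an anion on a halogen-bearing aromatic carbon.

How ready should C4 be to take the sulfur? The forecaster reasoned that C4 would normally be electron rich and a poor electrophile, since the lone pair of the bridgehead ring nitrogen next to it would belong to the ring system. It thought the neighbouring carboxamide group would supply the reactivity by taking up negative charge as the thiolate adds. The forecaster expected the ring imine nitrogen and the ring with the trifluoromethyl group to spread that charge further.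

How high should the barrier be? The forecaster reasoned that the bare thiolate would carry a soft charge on a polarisable sulfur. It assumed that the two partners would bind well through contacts with ring and aliphatic hydrogens. That binding should be partly given up at the saddle point. The forecaster inferred its barrier from these points and from the weak electrophilicity of C4.

What should the transition state look like? The forecaster argued that an amide would be a weaker acceptor than a nitro or cyano group. It reasoned that the attack would also disturb the five-membered ring, so a deep addition intermediate should be absent. It expected C4-S6 to be longer than a normal single bond at the transition state. It expected C4-Cl9 to be stretched there, since chloride departure should be coupled to sulfur addition.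

Now the calculation. The neural network potential OrbMol v2 gave both energies and geometries. Throughout, gas-phase electronic energy is meant, counted from the partners' complex, if nothing else is said.

How high does the barrier lie? The step has a 16.9 kcal/mol barrier. The blind guess of 19.0 kcal/mol for the barrier lies 2.1 kcal/mol over the calculated value. For the step as a whole there is a reaction energy of -30.4 kcal/mol, between the minima at either end, with the products together as one complex. The path was followed from a single initial conformer.

What of the two bonds? GFN2-xTB supplied the Wiberg bond orders and the charges. C4-S6 forms. The product has a C4-S6 distance of 1.75 Å in the path's last minimum. The optimised saddle point has a C4-S6 bond order of 0.41 in the transition structure and a C4-S6 distance of 2.34 Å in the transition state. The guess of 2.20 Å for C4-S6 is 0.14 Å shorter than the calculated value.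

The remaining question concerns the chlorine. C4-Cl9 breaks. The reactant has C4-Cl9 of length 1.69 Å at the reactant end of the path. The saddle point carries a C4-Cl9 bond order of 0.93 at the saddle point and a C4-Cl9 distance of 1.77 Å at the saddle. The guess of 2.02 Å for C4-Cl9 is 0.25 Å longer than the calculated value. The potential approximates ωB97M-V with def2-TZVPD. The energy of the saddle point was lowered by three tenths of a kcal/mol, a shift fitted to DFT on steps of this kind.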